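What the forecaster had in view were the drawn structures and the bonds that change, with no number of the calculation among them. The reaction as drawn is `C1[N:9](C2CCN(S(c3ccc(cc3)OC(F)F)(=O)=O)CC2)CCC(C1)C.[CH2:1]([Br:8])C=C>>C=C[CH2:1][N@+:9]1(C2CCN(S(=O)(=O)c3ccc(OC(F)F)cc3)CC2)CC[C@H](C)CC1.[Br-:8]`. In the substrate, N9 is bonded to three carbons: two of them lie in its own ring, and the third belongs to a second ring, whose nitrogen carries the sulfonyl group. In the allyl bromide, C1 is bonded to Br8 and to the vinyl group. N9-C1 forms and C1-Br8 breaks, and the products are a cation with a positive N9 and a bromide anion. The step is a displacement of halide from an alkyl halide by a tertiary amine.

The forecaster reasoned that this attack of a neutral amine would create a separation of charge, with nothing expected to stabilise it. It thought the ring arms at N9 and the branched substituent would hinder the approach to C1. It judged that the unbranched methylene at C1 would keep this penalty moderate. The sulfonyl group was thought to be too remote to reduce the basicity of N9 much. The forecaster argued that overlap of the vinyl group with C1 would lower the barrier relative to a simple alkyl bromide. It expected the joining of two molecules into one to add a further cost in free energy. The forecaster expected the leaving bromide to be well stretched from its normal length. The incoming nitrogen should remain clearly beyond a finished bond length. It reasoned that allylic stabilisation would favour a somewhat open arrangement.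

The measure is gas-phase free energy (low modes after Grimme, at 298 K and 1 atm), from the separated molecules, except where stated. The origin of both energies and geometries is the neural network potential OrbMol v2.

For this step the calculation arrives at a barrier of 35.2 kcal/mol. The blind guess of 27.0 kcal/mol for the barrier came out 8.2 kcal/mol too low. The barrier rests on one starting conformer.

Now to the saddle point itself. GFN2-xTB provided charges and Wiberg bond orders. The optimised structure has an N9-C1 bond order of 0.35 at the transition state, beside a C1-Br8 bond order of 0.44. As for the two molecules, the substrate has given up charge at the transition state, and the allyl bromide has taken up charge at the saddle point. The three reacting atoms appear with N9-C1-Br8 at 160° in the transition structure.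

The distances come next. The breaking bond appears as C1-Br8 at 1.96 Å in the path's first minimum, beside C1-Br8 of length 2.57 Å at the transition state. The forecast of 2.50 Å for C1-Br8 lay 0.07 Å too short. The forming bond appears as N9-C1 at 1.52 Å at the end of the path, beside N9-C1 measuring 2.00 Å in the transition state. The forecast of 2.12 Å for N9-C1 was 0.12 Å too long. The potential imitates ωB97M-V in def2-TZVPD.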